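`[CH2:3]=[S+:1][O-:4].C/[CH:5]=[CH:7]\c1cccc(C#N)c1`

The bonds to be made are C3-C5 and O4-C7, in the reaction `[CH2:3]=[S+:1][O-:4].C/[CH:5]=[CH:7]\c1cccc(C#N)c1>>C[C@H:5]1[CH2:3][S:1][O:4][C@H:7]1c1cccc(C#N)c1`. The step drawn here, read from left to right, is a 1,3-dipolar cycloaddition of a sulfine (a thiocarbonyl oxide) to an alkene. Two molecules stand on the left. One of them, `[CH2:3]=[S+:1][O-:4]`, is the sulfine: a chain of three atoms in which the methylene carbon C3 is double-bonded to S1 and S1 is singly bonded to O4, with the formal positive charge on S1 and the formal negative charge on O4. The other, `C/[CH:5]=[CH:7]\c1cccc(C#N)c1`, is an alkene with a double bond between C5 and C7. C5 bears a methyl group and one hydrogen; C7 bears one hydrogen and a phenyl ring that has a cyano group meta to the point of attachment. The methyl group and the phenyl ring are drawn cis. One molecule stands on the right, `C[C@H:5]1[CH2:3][S:1][O:4][C@H:7]1c1cccc(C#N)c1`, a saturated five-membered ring with no formal charge. The new bond C3-C5 joins the methylene carbon to the methyl-bearing alkene carbon, and the new bond O4-C7 joins the oxygen to the aryl-bearing carbon. C3-S1 drops to a single bond, and C5-C7 drops to a single bond. In the product, C5 and C7 are stereocentres, each drawn with a defined configuration. One set of geometries, optimised at B3LYP-D3(BJ)/def2-SVP, serves both levels; electronic energies in the gas phase are used throughout; a reaction energy is the difference between the separate, relaxed molecules of the two sides. For this step the calculation gives a reaction energy of -44.7 kcal/mol at B3LYP-D3(BJ)/def2-SVP and of -26.8 kcal/mol at B3LYP-D3(BJ)/def2-TZVP; that is a shift of +17.9 kcal/mol. Among the 512 steps counted for this class, the shift has a median of +18.3 kcal/mol, eight of ten from +17.3 kcal/mol to +19.8 kcal/mol; among those counted, this step lies inside that span. With a further step of this class in hand, the class's rule gives that step's reaction energy at B3LYP-D3(BJ)/def2-TZVP as the one at B3LYP-D3(BJ)/def2-SVP plus 18.3 kcal/mol, usually to within 1.5 kcal/mol, that span's farthest reach from its median; what the margin covers is the shift's spread among the counted steps, not the error of either level. For this step the rule yields -44.7 kcal/mol plus 18.3 kcal/mol, that is -26.4 kcal/mol; the calculation at B3LYP-D3(BJ)/def2-TZVP has -26.8 kcal/mol, 0.4 kcal/mol away, inside the margin.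

How often such an estimate holds was counted on some computed cases of the class; for further cases it may hold less often.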